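Take the reaction as drawn, and read off what sits on the atoms that react: `C[N-:6][N+:7]#[C:8]c1ccc(F)cc1.Br[C:9]#[CH:5]>>C[n:6]1[n:7][c:8](-c2ccc(F)cc2)[c:9](Br)[cH:5]1`. As drawn, from left to right, this step is a 1,3-dipolar cycloaddition of a nitrile imine to an alkyne.

Now the two molecules, one at a time. What do you have on the left? One is `C[N-:6][N+:7]#[C:8]c1ccc(F)cc1`, a chain of three reacting atoms: N6, N7 and C8. N6 carries a methyl group and the formal negative charge. N7 carries the formal positive charge and has no substituent of its own: it is bonded to N6 and, by a triple bond, to C8. C8 carries a para-fluorophenyl group, attached through one ring carbon. The two ends of this chain, N6 and C8, each bear one group: the methyl at one end, the aryl ring at the other.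

And the second molecule? It is `Br[C:9]#[CH:5]`, with two carbons, C9 and C5, joined by a triple bond. C9 carries bromine. C5 carries one hydrogen. Each carbon of this alkyne has that one substituent and nothing else.

Which bonds change? Pair the ends. C8 meets C9: C8-C9 forms. N6 meets C5: N6-C5 forms. That makes two new bonds, each joining an end of the chain to an end of the alkyne. Notice the pairing: the carbon with the aryl group bonds to the carbon with bromine, and the nitrogen with the methyl group bonds to the carbon with hydrogen. What of the two triple bonds? C8-N7 and C9-C5 keep their atoms joined, and neither is drawn triple on the right. Does any bond break as drawn? None does: the two nitrogens stay joined as well, and the methyl, aryl, bromine and hydrogen each stay on their atoms.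

What is new in the product, `Cn1cc(Br)c(-c2ccc(F)cc2)n1`? It holds a five-membered ring of two nitrogens side by side and three carbons, and the formal charges of the left-hand side are gone from it.

B3LYP-D3(BJ)/def2-SVP for energies, geometries and harmonic frequencies alike, ideal gases at 298.15 K and 1 atm each; in this class two molecules meet at the saddle point, and barriers count from the separated molecules. From electronic to Gibbs free energy a barrier adds three changes: zero-point energy, thermal enthalpy, and entropy times minus the temperature. 4.3 kcal/mol in electronic energy, 16.3 kcal/mol in free energy: a correction of +12.0 kcal/mol. The entropy term alone comes to +11.9 kcal/mol: at the saddle point two molecules move as one unit, and free motion has turned into vibration. Over 108 counted reactions of the class: a median of +12.3 kcal/mol, +11.3 kcal/mol to +13.9 kcal/mol for four in five; here it lies inside that range. Adding 12.3 kcal/mol to the electronic barrier of each of these reactions gave the one in free energy to within 1.6 kcal/mol in at least four cases in five: the margin to keep. 4.3 kcal/mol plus 12.3 kcal/mol makes 16.6 kcal/mol; computed: 16.3 kcal/mol; the gap, 0.3 kcal/mol, lies inside the margin.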